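Student: What happens in this step, and what do I allow for when its barrier comes from a second kind of calculation?

Tutor: Look at the groups on the reacting atoms, in the reaction as drawn: `C[C:5]#[N+:4][CH-:2][C:7](C1CCCC1)=[CH2:9]>>C[C:5]1=[N:4][CH:2]=[C:7](C2CCCC2)[CH2:9]1`. As drawn, from left to right, this step is a 1,5-electrocyclisation of a C-vinyl nitrile ylide.

Five atoms make up the open chain of the reactant: C5, N4, C2, C7 and C9. A methyl group sits on C5, which is joined to N4 by a triple bond. N4 bears the formal positive charge and no hydrogen. C2, its neighbour, bears the formal negative charge and one hydrogen. C7 carries the cyclopentyl group, and a double bond joins it to C9. C9 is the methylene end of the chain, with two hydrogens. The two ends of the chain are therefore C5, with its methyl group, and C9, with its hydrogens.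

The one bond that is drawn new joins those two ends: C5-C9 forms, and no bond breaks. Three drawn bonds change their order in the same step. C5-N4 passes from a triple bond to a double bond, C7-C9 drops to a single bond, and C2-C7 rises to a double bond.

The product is neutral and has a new five-membered ring. In that ring, C9 is a methylene group joining C5 and C7, C5 still bears its methyl group, and C2 still bears its hydrogen.

Electronic energies in the gas phase, barriers from the reactant at its lowest located minimum; both levels on geometries from B3LYP-D3(BJ)/def2-SVP. This step's barrier is 14.5 kcal/mol at B3LYP/def2-SVP and 14.2 kcal/mol at B3LYP-D3(BJ)/def2-SVP: it moves by -0.3 kcal/mol. Of its class 66 steps are computed alike: for them that move has a median of -0.8 kcal/mol, and eight of ten lie between -1.5 kcal/mol and -0.2 kcal/mol: this step lies inside that span. For a next step of this class computed alike: add the class's median to the barrier at B3LYP/def2-SVP and allow for 0.7 kcal/mol: in eight of ten or more of these steps the sum lay that near the barrier at B3LYP-D3(BJ)/def2-SVP. For this step too the sum came within the allowance: 13.7 kcal/mol, 0.5 kcal/mol from its barrier at B3LYP-D3(BJ)/def2-SVP; with nothing added the two barriers lie 0.3 kcal/mol apart; this step is one of the 66 steps counted.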